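`[CH3:9][OH:8].N#Cc1cccc([C:3](C(F)(F)F)=[O:5])c1>>[CH2:9]=[O:8].N#Cc1cccc([C@@H:3](C(F)(F)F)[OH:5])c1`

`[CH3:9][OH:8].FC(F)[C:3](C(F)(F)F)=[O:5]>>[CH2:9]=[O:8].FC(F)[C@@H:3](C(F)(F)F)[OH:5]`

Taken from left to right as drawn, the one reaction is an uncatalysed transfer of two hydrogens from an alcohol to a carbonyl group and so is the other.

Each member has methanol on its left-hand side, with carbon C9 and oxygen O8, beside a ketone with carbonyl carbon C3, carbonyl oxygen O5 and a trifluoromethyl group on C3. Each has formaldehyde on its right-hand side, beside a secondary alcohol. The ketone of the 3-cyanophenyl member is completed by a benzene ring on C3, with a cyano group on that ring; the ketone of the difluoromethyl member has a difluoromethyl group on C3. On the left-hand side H9 is bonded to C9 and H8 to O8. The right-hand side has two bonds that the left-hand side lacks: H9-C3 forms and H8-O5 forms. Two bonds are gone: H9-C9 breaks and O8-H8 breaks. C9-O8 rises to a double bond, and C3-O5 drops to a single bond. C3 is a stereocentre on the right-hand side. The one group that differs between the members is the second substituent on C3, bonded directly to that atom on both sides of each reaction. In the 3-cyanophenyl member the attached atom is a ring carbon, and the cyano group stands further off, two ring bonds from that carbon. In the difluoromethyl member the attached atom is a carbon bearing two fluorines and one hydrogen.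

The four reaction energies are electronic energies, computed for the gas phase; the same structures, those optimised at B3LYP-D3(BJ)/def2-SVP, are used at both levels; lower means more negative or less positive, and a lower member is named only where the two differ by more than 1.0 kcal/mol; one definition serves both members: right-hand side less left-hand side, taken between the separate, relaxed molecules of the two sides. At B3LYP-D3(BJ)/def2-SVP, 1.3 kcal/mol is computed as the reaction energy of the 3-cyanophenyl member, -7.7 kcal/mol as that of the difluoromethyl member, so that the difluoromethyl member lies 9.0 kcal/mol lower. At B3LYP-D3(BJ)/def2-TZVP the 3-cyanophenyl member shows a reaction energy of 2.4 kcal/mol, the difluoromethyl member one of -6.1 kcal/mol: the difluoromethyl member is lower in reaction energy by 8.5 kcal/mol. On paper, the difluoromethyl member's reaction forwards and the 3-cyanophenyl member's backwards add up to an exchange, whose energy is the difluoromethyl member's reaction energy less the 3-cyanophenyl member's. The step from B3LYP-D3(BJ)/def2-SVP to B3LYP-D3(BJ)/def2-TZVP changes the reaction energy of the 3-cyanophenyl member by +1.1 kcal/mol and that of the difluoromethyl member by +1.6 kcal/mol; that takes the difference from -9.0 kcal/mol to -8.5 kcal/mol: a change of 0.5 kcal/mol. For this class the count runs over 249 pairs, which draw on 225 reactions: a pair's difference changes by a median of 0.4 kcal/mol, against 1.0 kcal/mol for a reaction energy alone, both as sizes; in eight pairs out of ten the change is 0.8 kcal/mol or less; of 157 pairs with a lower member at B3LYP-D3(BJ)/def2-SVP, that member is still the lower at B3LYP-D3(BJ)/def2-TZVP in 146, the other one in none, and the call is too close in 11; this pair is part of that count. Given a further pair from this class, the difference at B3LYP-D3(BJ)/def2-SVP serves as the estimate at B3LYP-D3(BJ)/def2-TZVP, to within 0.8 kcal/mol eight times out of ten; the ranking is kept in 146 of 157 ranked pairs; the 0.4 kcal/mol of a difference compares with 1.0 kcal/mol for a reaction energy on its own: at least double; what is measured is the change of level, not the error of either level. For this pair the rule is off by 0.5 kcal/mol, a miss within the 0.8 kcal/mol that covers eight pairs in ten; the ranking is the same both times: the difluoromethyl member lies lower at B3LYP-D3(BJ)/def2-SVP and at B3LYP-D3(BJ)/def2-TZVP.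

How often such an estimate holds was counted on some computed cases of the class; for further cases it may hold less often.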